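In `N#CC[C:6](CC#N)=[O+:3][O-:4].[OH2:9]>>N#CC[C:6](CC#N)([O:3][OH:4])[OH:9]`, which of C6-O9, O4-H9 and O9-H9 have to be made, and which broken?

As drawn, from left to right, this step is an addition of the O-H bond of a single water or alcohol molecule across a carbonyl oxide, computed in the gas phase.

C6-O9 forms and O4-H9 forms, while O9-H9 breaks. H9 passes from O9 to O4. Drawn double on the left, C6-O3 drops to a single bond.

What stands on the left? Two molecules. One is the carbonyl oxide: C6 is double-bonded to O3, O3 carries a formal positive charge, and O4, singly bonded to O3, carries a formal negative charge. The other is a water molecule, in which O9 bears H9 and one further hydrogen.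

What stands on the right? One molecule with no formal charges. C6 carries O3, O9 and two carbons. O3 and O4 make up a hydroperoxy group with H9 at its end, and O9 with its one hydrogen is a hydroxyl group.

What else sits at C6? On neither side does it bear a hydrogen. Its two carbon substituents are identical cyanomethyl groups, each a methylene carbon carrying a cyano group.

The comparison is of electronic energies in the gas phase; each reaction energy is taken between the separate, relaxed molecules of the two sides; both levels are run on one set of geometries, from B3LYP-D3(BJ)/def2-SVP.

From M06-2X/def2-TZVP to ωB97M-V/def2-TZVP this step's reaction energy goes from -53.9 kcal/mol to -52.0 kcal/mol; the shift is +1.9 kcal/mol.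

In this class, with 95 steps counted, the same change of level shifts the reaction energy by +1.6 kcal/mol in the median, by +0.5 kcal/mol to +2.2 kcal/mol in eight of ten; among those counted, this step lies inside that span.

With a further step of this class in hand, the estimate of the reaction energy at ωB97M-V/def2-TZVP is the value at M06-2X/def2-TZVP plus 1.6 kcal/mol, give or take 1.1 kcal/mol, as far as that span reaches from the median; the margin is on the shift between the two levels alone, not on how accurate either level is.

Applied to this step, the rule turns -53.9 kcal/mol into -52.3 kcal/mol (plus 1.6 kcal/mol); at ωB97M-V/def2-TZVP the calculation gives -52.0 kcal/mol, 0.3 kcal/mol away, inside the margin.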